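`Br[C:5]([CH:7]=[CH2:3])=[CH2:6].Fc1ccc([CH:9]=[O:1])cc1>>Fc1ccc([C@H:9]2[CH2:6][C:5](Br)=[CH:7][CH2:3][O:1]2)cc1`

`O=C[C:5]([CH:7]=[CH2:3])=[CH2:6].Fc1ccc([CH:9]=[O:1])cc1>>O=C[C:5]1=[CH:7][CH2:3][O:1][C@@H:9](c2ccc(F)cc2)[CH2:6]1`

One class holds both reactions shown: taken from left to right as drawn, either one is a hetero-Diels-Alder reaction of a diene with a heterodienophile.

The one change between the two structures lies on C5: the bromo member carries a bromine atom there, and the formyl member carries a formyl group, bonded through its carbon. On the left-hand side of each reaction stand two molecules. One is the diene, the four-carbon chain C3, C7, C5, C6. The other, the same in both members, is a benzene ring with fluorine para to the aldehyde carbon C9, and C9 bears the oxygen O1. On the right-hand side stands one molecule, which contains a ring of six atoms: O1, C9, C6, C5, C7 and C3.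

The account of the bonds is the same for both members. Two bonds form, C6-C9 and C3-O1, and no bond is gone outright. C6-C5 drops to a single bond, C7-C3 drops to a single bond, and C9-O1 drops to a single bond. C5-C7 rises to a double bond.

On the left-hand side, the changed group sits on C5, an interior atom of the chain. On the right-hand side it sits on that same atom, now a ring member. C5 is thus an atom whose bonds change, though it belongs to neither new bond, and the group's neighbour C6 is an end of the new bond C6-C9.

A difference of 1.0 kcal/mol or less is too close to call; above that, the lower reaction energy is the more negative or less positive one; the four numbers rest on the structures optimised in the gas phase; either member's reaction energy is a difference between the separate, relaxed molecules of the two sides: right-hand side less left-hand side; what is compared throughout is the electronic reaction energy at B3LYP-D3(BJ)/def2-SVP.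

In the gas phase the reaction energy of the bromo member is -23.2 kcal/mol and that of the formyl member -25.8 kcal/mol; the formyl member's reaction energy is the lower of the two, by 2.6 kcal/mol.

Taken in a conductor-like polarizable continuum model of toluene, the reaction energy is -22.0 kcal/mol in the bromo member's case and -24.9 kcal/mol in the formyl member's, so that the formyl member lies 2.9 kcal/mol lower.

The formyl member's reaction energy less the bromo member's equals the energy of an exchange on paper, in which the formyl member's reaction runs forwards and the bromo member's backwards.

From the gas phase to the conductor-like model of toluene, +1.2 kcal/mol is the shift of the bromo member's reaction energy and +0.9 kcal/mol that of the formyl member's; the difference between the two changes by 0.3 kcal/mol, from -2.6 kcal/mol to -2.9 kcal/mol.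

For this class the count runs over 479 pairs, which draw on 470 reactions: by size, reaction energies shift by 1.1 kcal/mol in the median and differences change by 0.3 kcal/mol; eight in ten differences change by no more than 0.7 kcal/mol; for the 337 pairs that can be ranked in the gas phase, the ranking in the conductor-like model of toluene is the same in 324, reversed in none and too close to call in 13; this pair is part of that count.

In the case of one more pair from this class, take the difference as it stands in the gas phase and use that value in the conductor-like model of toluene: eight pairs out of ten stay within 0.7 kcal/mol; in 324 of the 337 ranked pairs the lower member stays the same; one reaction energy alone shifts by 1.1 kcal/mol in the median, at least double the 0.3 kcal/mol of a difference; the 0.7 kcal/mol reflects how the differences scatter, not how accurate the continuum model is.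

In this pair the difference changes by 0.3 kcal/mol, within the rule's 0.7 kcal/mol; and the formyl member keeps the lower reaction energy from the gas phase to the conductor-like model of toluene.

How often such an estimate holds was counted on some computed cases of the class; for further cases it may hold less often.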